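In the drawn step `C[C:6](=[S:2])[O:1][c:3]1cccc(Cl)c1>>C[C:6]([S:2][c:3]1cccc(Cl)c1)=[O:1]`, C6 carries a methyl group, a double bond to S2 and a single bond to O1, and O1 links C6 to C3, a carbon of a benzene ring. That ring bears a chlorine atom meta to C3, and the two ring carbons beside C3 each carry a hydrogen. As drawn, from left to right, this step is a 1,3 shift of an aryl group from oxygen to sulfur in O-aryl thiono compounds. The reactant is a thiono ester of acetic acid with an aryl group on its single-bonded oxygen, and S2 has C6 as its sole neighbour. At the ring carbon, C3-S2 forms and C3-O1 breaks. At C6, O1-C6 rises to a double bond and C6-S2 drops to a single bond. In the product `C[C:6](=[O:1])[S:2][c:3]1cccc(Cl)c1`, a thiol ester, S2 bears both C6 and C3, O1 is a carbonyl oxygen on C6, and C3 bears sulfur where the reactant has oxygen.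

On geometries from B3LYP-D3(BJ)/def2-SVP throughout: electronic energies in the gas phase, with barriers from the reactant at its lowest located minimum. This step's barrier is 46.0 kcal/mol at M06-2X/def2-TZVP and 43.3 kcal/mol at ωB97M-V/def2-TZVP: it moves by -2.7 kcal/mol. In its class 253 steps are computed alike, median move -2.6 kcal/mol; eight of ten moves range from -2.8 kcal/mol to -2.4 kcal/mol: this step lies inside that span. Take the barrier at M06-2X/def2-TZVP of a next step computed alike and add the median of its class; the barrier at ωB97M-V/def2-TZVP should lie within 0.2 kcal/mol of that: no fewer than eight of ten counted steps lay within the allowance. By themselves this step's two barriers differ by 2.7 kcal/mol; once the median is added the distance is 0.1 kcal/mol (the sum: 43.4 kcal/mol): within the allowance. This step does not belong to the 253 steps counted.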